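What bonds does the step `Fc1ccc([N:1]=[N+:4]=[N-:3])cc1.CO[C:6]#[C:2]C>>CO[c:6]1[n:3][n:4][n:1](-c2ccc(F)cc2)[c:2]1C` make and break, and how high is its barrier? Two bonds have to be made, N1-C2 and N3-C6, and none is drawn as broken. The step drawn here, read from left to right, is a 1,3-dipolar cycloaddition of an azide to an alkyne. The azide `[N-:3]=[N+:4]=[N:1]c1ccc(F)cc1` has a chain of three nitrogens running N1, N4, N3. N1 is bonded to a benzene ring that carries a fluorine para to it. N4 bears the formal positive charge, the terminal N3 bears the formal negative charge, and N4-N3 is drawn as a double bond. The alkyne `C[C:2]#[C:6]OC` has two different ends: C2-C6 is a triple bond, C6 carries a methoxy group through its oxygen, and C2 carries a methyl group. The drawing fixes one orientation of the two partners: the aryl-bearing N1 meets the methyl-bearing C2, and the terminal N3 meets the methoxy-bearing C6. What is new in the product `CO[c:6]1[n:3][n:4][n:1](-c2ccc(F)cc2)[c:2]1C` is a five-membered ring, a triazole made of N1, N4, N3, C6 and C2. It is a neutral molecule with no formal charges, and both N4-N3 and C2-C6 are now bonds of that ring. Its two ring carbons each bear one substituent, while N3 and N4 bear none. The geometries come from B3LYP-D3(BJ)/def2-SVP; the barriers, electronic energies in the gas phase, count from the complex of the two partners. The barrier of this step: 23.6 kcal/mol at B3LYP-D3(BJ)/def2-SVP; 25.3 kcal/mol at B3LYP-D3(BJ)/def2-TZVP; the move, +1.7 kcal/mol. The 34 steps of its class computed alike show +2.0 kcal/mol in the median for that change, eight of ten between +1.6 kcal/mol and +2.3 kcal/mol: this step lies inside that span. For a next step computed alike expect the barrier at B3LYP-D3(BJ)/def2-TZVP within 0.4 kcal/mol of its barrier at B3LYP-D3(BJ)/def2-SVP plus the class's median: of the steps counted, eight of ten or more bear that out. With nothing added this step's barriers at B3LYP-D3(BJ)/def2-SVP and at B3LYP-D3(BJ)/def2-TZVP lie 1.7 kcal/mol apart; adding the median gives 25.6 kcal/mol and leaves 0.3 kcal/mol: within the allowance. This step is itself among the 34 steps counted.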